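I start with what is drawn. The first molecule is `F[C:4](=[CH2:8])[CH:3]=[O:9]`. C4 carries a fluorine. C4 is joined to the methylene end C8 and to the aldehyde carbon C3, which bears O9. The second molecule is `C1C[CH:7]=[CH:5]O1`, a ring of five atoms. In it C5 sits next to the ring oxygen, and C7 is joined to a ring methylene group. The product is `F[C:4]1=[CH:3][O:9][C@H:7]2CCO[C@H:5]2[CH2:8]1`. C8-C5 forms. O9-C7 forms. C4-C3 rises to a double bond. C8-C4, C3-O9 and C5-C7 each become a single bond in the drawing. The reacting atoms make a ring of six atoms at the transition state, and its shape is exo.

How high is the climb, judged from the structures alone? The forecaster reasoned that the fluorine on C4 should make the aldehyde partner react more readily than one without it. It thought that the enal counts as only mildly activated, and it expected a barrier typical of such cycloadditions with a cyclic enol ether. For the reaction energy, the forecaster argued that two pi bonds would be traded for two sigma bonds. It expected the lost conjugation and the new fused bicycle to take something back.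

Now I need a convention: energies are given in electronic energy at ωB97M-V/def2-TZVP//B3LYP-D3(BJ)/def2-SVP in the gas phase, unless something else is named, and a barrier is counted from the separated molecules. For this saddle point I get a 26.9 kcal/mol barrier in electronic energy above the separated molecules at ωB97M-V/def2-TZVP//B3LYP-D3(BJ)/def2-SVP in the gas phase. On the climb, the blind forecast of 21.0 kcal/mol for the barrier in electronic energy above the separated molecules at ωB97M-V/def2-TZVP//B3LYP-D3(BJ)/def2-SVP in the gas phase was 5.9 kcal/mol too low. The two sides of the reaction are separated by a -29.5 kcal/mol reaction energy in electronic energy between the separate, relaxed molecules of the two sides at ωB97M-V/def2-TZVP//B3LYP-D3(BJ)/def2-SVP in the gas phase. The blind forecast of -25.0 kcal/mol for the reaction energy in electronic energy between the separate, relaxed molecules of the two sides at ωB97M-V/def2-TZVP//B3LYP-D3(BJ)/def2-SVP in the gas phase was 4.5 kcal/mol too high.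

Next I change the kind of energy, one at a time. With the vibrational ground level included I have a 28.6 kcal/mol barrier in electronic energy with zero-point energy above the separated molecules at ωB97M-V/def2-TZVP//B3LYP-D3(BJ)/def2-SVP in the gas phase. The thermal step leads to a 27.6 kcal/mol barrier in enthalpy above the separated molecules at ωB97M-V/def2-TZVP//B3LYP-D3(BJ)/def2-SVP in the gas phase. The free energy of activation is the free energy of the saddle point minus that of the starting molecules, at a stated temperature and standard state. That kind comes out as a 41.9 kcal/mol barrier in free energy (harmonic, 1 atm) above the separated molecules at ωB97M-V/def2-TZVP//B3LYP-D3(BJ)/def2-SVP in the gas phase. Treating the low modes differently leaves me with a 42.1 kcal/mol barrier in free energy (low modes after Grimme, 1 atm) above the separated molecules at ωB97M-V/def2-TZVP//B3LYP-D3(BJ)/def2-SVP in the gas phase. Changing the standard state yields a 40.1 kcal/mol barrier in free energy (harmonic, 1 M) above the separated molecules at ωB97M-V/def2-TZVP//B3LYP-D3(BJ)/def2-SVP in the gas phase.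

Then the level, on fixed geometries: keeping the structures of the saddle point and of the minima on both sides as B3LYP-D3(BJ)/def2-SVP gave them, the barrier in electronic energy above the separated molecules in the gas phase is 19.1 kcal/mol at B3LYP-D3(BJ)/def2-SVP, 22.7 kcal/mol at B3LYP-D3(BJ)/def2-TZVP, 24.4 kcal/mol at M06-2X/6-311+G(d,p), 25.9 kcal/mol at ωB97X-D/6-311+G(d,p) and 26.9 kcal/mol at ωB97M-V/def2-TZVP. Against the geometry's own level, going from B3LYP-D3(BJ)/def2-SVP to ωB97X-D/6-311+G(d,p)//B3LYP-D3(BJ)/def2-SVP, in electronic energy in the gas phase, raises the barrier, counted from the separated molecules, by 6.8 kcal/mol.

Solvent comes at the end. For acetonitrile, going from the gas phase to the SMD (solvation model based on density) continuum model of acetonitrile at B3LYP-D3(BJ)/def2-SVP, in electronic energy, moves the barrier, counted from the separated molecules, by 0.4 kcal/mol, which counts as about the same. For toluene, going from the gas phase to the SMD (solvation model based on density) continuum model of toluene at B3LYP-D3(BJ)/def2-SVP, in electronic energy, moves the barrier, counted from the separated molecules, by 0.6 kcal/mol, which counts as about the same.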